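`C=CC[N+:7](=[CH2:8])[O-:3].C[C:1]([N+](=O)[O-])=[CH2:2]`

Every member of this series joins a nitrone to the same alkene, `[CH2:2]=[C:1](C)[N+](=O)[O-]`. On the nitrone side, N7 carries a methylene end, C8, and an oxygen, O3, with a formal positive charge on N7 and a formal negative charge on O3. On the alkene side, C1 bears a methyl group and a nitro group, and C2 is a bare methylene end. The drawings place no substituent on C8 or on O3, and both substituents of the alkene stand on C1.

Two bonds form in each member: C8-C2 joins the two methylene ends, and O3-C1 joins the oxygen to the substituted alkene carbon. In the same step C8-N7 drops to a single bond, and C2-C1 drops to a single bond. The atoms N7, C8, C2, C1 and O3 form a ring of five atoms at the transition state. For the allyl member the labelled reaction is `C=CC[N+:7](=[CH2:8])[O-:3].C[C:1]([N+](=O)[O-])=[CH2:2]>>C=CC[N:7]1[CH2:8][CH2:2][C@:1](C)([N+](=O)[O-])[O:3]1`, and the other three members differ from it only in the group on N7.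

That group is the one thing that varies. In the allyl nitrone, `C=CC[N+:7](=[CH2:8])[O-:3]`, a methylene on N7 leads on to a vinyl unit. The cyclopropyl nitrone, `[CH2:8]=[N+:7]([O-:3])C1CC1`, has N7 bonded directly to a carbon of a three-membered ring. The ethyl nitrone, `[CH2:8]=[N+:7]([O-:3])CC`, has a methylene on N7 that carries a methyl group, and the (methoxycarbonyl)methyl nitrone, `[CH2:8]=[N+:7]([O-:3])CC(=O)OC`, has a methylene on N7 that carries a methyl ester. Three of the four groups reach N7 through a methylene carbon, while the cyclopropyl group reaches it through a ring carbon bonded to two other ring carbons. The allyl and (methoxycarbonyl)methyl groups both place a doubly bonded carbon directly on that methylene, and the ethyl group has a saturated methyl there. In all four, the first atom of the group is bonded to N7, and N7 is itself bonded to C8 and O3, the two nitrone atoms that take up new bonds.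

The forecaster reasoned that the ranking should follow mainly the electronic effect of the group on N7. The forecaster judged that the strongly electron-poor nitroalkene would leave the nitrone as the electron-rich partner. It reasoned that a group making the nitrone richer in electrons would bring the barrier down, and it reasoned that a group pulling density away would push the barrier up. The forecaster expected that the ethyl member would have the lowest barrier because a simple alkyl donor would place no polar group near the forming bonds. The forecaster expected that the cyclopropyl member would come second because its bent ring bonds could release density, but it thought that this donation would be no clear gain over ethyl. The allyl member should sit a little above those two because its vinyl unit would withdraw mildly by induction and would offer no compensating donation. The forecaster expected that the ester of the (methoxycarbonyl)methyl member would lower the electron density on the nitrone and would give the highest barrier of the four.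

Energies are given in electronic energy at ωB97M-V/def2-TZVP//B3LYP-D3(BJ)/def2-SVP in the gas phase, unless something else is named, and a barrier is counted from the separated molecules. The members are compared by their exo transition states, and the endo ones are left out. On the computed barriers, the blind forecast that the barriers would rise in the order the ethyl member, the cyclopropyl member, the allyl member and the (methoxycarbonyl)methyl member does not hold: in rising order of the barrier in electronic energy above the separated molecules at ωB97M-V/def2-TZVP//B3LYP-D3(BJ)/def2-SVP in the gas phase: the (methoxycarbonyl)methyl member, 6.7 kcal/mol, and the allyl member, 6.9 kcal/mol, about the same; the cyclopropyl member, 8.3 kcal/mol, and the ethyl member, 8.3 kcal/mol, about the same. In the calculation, these values cover a range of 1.6 kcal/mol between the lowest and the highest value of the barrier in electronic energy above the separated molecules at ωB97M-V/def2-TZVP//B3LYP-D3(BJ)/def2-SVP in the gas phase in the series.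

The next question concerns the two forming bonds at the saddle point. How long is C8-C2 there? In the optimised structures, in rising order of the length of C8-C2 at the transition state: the cyclopropyl member, 2.00 Å; the allyl member, 2.07 Å, and the ethyl member, 2.07 Å, and the (methoxycarbonyl)methyl member, 2.10 Å, about the same. For the oxygen end, in rising order of the length of O3-C1 at the transition state: the (methoxycarbonyl)methyl member, 2.24 Å, and the allyl member, 2.24 Å, and the ethyl member, 2.24 Å, about the same; the cyclopropyl member, 2.33 Å.

Bond orders give the other measure of the same saddle points. Bond orders are Wiberg bond orders in the IAO basis, at B3LYP-D3(BJ)/def2-SVP. In the calculation, the transition state is early in all four members. Taking the members in turn, the two forming bonds have made 34% of their change in bond order on average at the transition state of the allyl member, and the two forming bonds have made 35% of their change in bond order on average at the transition state of the cyclopropyl member. Turning to the other pair, the two forming bonds have made 34% of their change in bond order on average at the transition state of the ethyl member, and the two forming bonds have made 33% of their change in bond order on average at the transition state of the (methoxycarbonyl)methyl member.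

How evenly do the two bonds change? In rising order of the synchronicity at the transition state: the cyclopropyl member, 0.61; the ethyl member, 0.70, and the allyl member, 0.71, and the (methoxycarbonyl)methyl member, 0.72, about the same. Which forming bond stands further along in each member? At the transition state of the allyl member, O3-C1 is less advanced than C8-C2, and at the transition state of the cyclopropyl member, O3-C1 is less advanced than C8-C2. At the transition state of the ethyl member, C8-C2 is further along than O3-C1, and C8-C2 is further along than O3-C1 at the transition state of the (methoxycarbonyl)methyl member.

The last quantity is the energy of the finished ring against the separate molecules. In the calculation, in rising order of the reaction energy in electronic energy between the separate, relaxed molecules of the two sides at ωB97M-V/def2-TZVP//B3LYP-D3(BJ)/def2-SVP in the gas phase: the (methoxycarbonyl)methyl member, -43.0 kcal/mol; the allyl member, -40.9 kcal/mol; the cyclopropyl member, -39.6 kcal/mol, and the ethyl member, -39.6 kcal/mol, about the same. Does the reaction energy go along with the barrier here? Among the four members, in every pair that differs in both, the lower barrier in electronic energy above the separated molecules at ωB97M-V/def2-TZVP//B3LYP-D3(BJ)/def2-SVP in the gas phase goes with the lower reaction energy between the separate, relaxed molecules of the two sides.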